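Which of the four ways of joining `[CH2:4]=[CH:6][C:3](=[CH2:5])Br` to `[CH2:8]=[C:9](Br)C=O` comes to the smallest barrier?

The diene runs C5, C3, C6, C4, with its bromine on C3 and methylene ends at C4 and C5. The dienophile has C8 as its methylene end and C9 as the carbon that bears bromine and the formyl group. Two bonds form, and the ends can pair in two ways. In the meta pairing, C4-C8 and C5-C9 form, as in `Br[C:3]([CH:6]=[CH2:4])=[CH2:5].O=C[C:9](Br)=[CH2:8]>>O=C[C@@:9]1(Br)[CH2:5][C:3](Br)=[CH:6][CH2:4][CH2:8]1`, and the product is `O=C[C@:9]1(Br)[CH2:8][CH2:4][CH:6]=[C:3](Br)[CH2:5]1`. In the para pairing, C4-C9 and C5-C8 form, as in `Br[C:3]([CH:6]=[CH2:4])=[CH2:5].O=C[C:9](Br)=[CH2:8]>>O=C[C@:9]1(Br)[CH2:4][CH:6]=[C:3](Br)[CH2:5][CH2:8]1`, and the product is `O=C[C@:9]1(Br)[CH2:4][CH:6]=[C:3](Br)[CH2:5][CH2:8]1`. Either way, C3-C5, C4-C6 and C8-C9 each drop to a single bond, C6-C3 rises to a double bond, and a ring of six carbon atoms closes.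

Each pairing comes in two forms, exo and endo, with the same drawn product. That makes four paths: exo meta, exo para, endo para and endo meta. In each, the reacting atoms form a ring of six atoms at the transition state, with the formyl group s-cis to the C8-C9 double bond. How far has each new bond come there, how high is each barrier, and what separates the four transition states?

Start with the exo meta path, where C4-C8 and C5-C9 are the new bonds. By bond order is meant the Wiberg bond order in the IAO basis, at B3LYP-D3(BJ)/def2-SVP. How far have these two come? C4-C8 has made 48% of its change in bond order at the transition state of the exo meta path, and C5-C9 has made 20% of its change in bond order.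

The exo para path pairs C4 with C9 and C5 with C8. Here C4-C9 has made 16% of its change in bond order at the transition state of the exo para path, and C5-C8 has made 49% of its change in bond order.

The endo para path makes the same two bonds. In its optimised structure, C4-C9 has made 16% of its change in bond order at the transition state of the endo para path, and C5-C8 has made 48% of its change in bond order.

The endo meta path returns to the pairing of C4 with C8 and C5 with C9. For this path, C4-C8 has made 48% of its change in bond order at the transition state of the endo meta path, and C5-C9 has made 20% of its change in bond order.

Now for the heights of these four transition states. The level is ωB97M-V/def2-TZVP//B3LYP-D3(BJ)/def2-SVP in the gas phase and the energies are given in electronic energy, unless something else is named; a barrier is counted from the separated molecules. In the order taken above, the calculation finds a barrier on the exo meta path of 17.5 kcal/mol in electronic energy above the separated molecules at ωB97M-V/def2-TZVP//B3LYP-D3(BJ)/def2-SVP in the gas phase. Next comes a barrier on the exo para path of 16.4 kcal/mol in electronic energy above the separated molecules at ωB97M-V/def2-TZVP//B3LYP-D3(BJ)/def2-SVP in the gas phase. Then comes a barrier on the endo para path of 15.5 kcal/mol in electronic energy above the separated molecules at ωB97M-V/def2-TZVP//B3LYP-D3(BJ)/def2-SVP in the gas phase. The remaining path shows a barrier on the endo meta path of 16.5 kcal/mol in electronic energy above the separated molecules at ωB97M-V/def2-TZVP//B3LYP-D3(BJ)/def2-SVP in the gas phase.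

Which barrier is the smallest, then? The barrier in electronic energy above the separated molecules at ωB97M-V/def2-TZVP//B3LYP-D3(BJ)/def2-SVP in the gas phase of the exo para path and that of the endo para path lie 0.9 kcal/mol apart, which counts as about the same. The endo para path and the exo para path lie too close to name a winner.

What of the two meta paths? The barrier in electronic energy above the separated molecules at ωB97M-V/def2-TZVP//B3LYP-D3(BJ)/def2-SVP in the gas phase of the endo meta path lies 1.1 kcal/mol above that of the endo para path, and the barrier in electronic energy above the separated molecules at ωB97M-V/def2-TZVP//B3LYP-D3(BJ)/def2-SVP in the gas phase on the exo meta path, 17.5 kcal/mol, is higher than that on the exo para path, 16.4 kcal/mol. How does the exo para path stand beside the endo meta path? The barrier in electronic energy above the separated molecules at ωB97M-V/def2-TZVP//B3LYP-D3(BJ)/def2-SVP in the gas phase on the exo para path, 16.4 kcal/mol, and that on the endo meta path, 16.5 kcal/mol, are about the same. The fork as a whole spans a range of 2.0 kcal/mol between the lowest and the highest value of the barrier in electronic energy above the separated molecules at ωB97M-V/def2-TZVP//B3LYP-D3(BJ)/def2-SVP in the gas phase in the series.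

Where do the four transition states stand on the way to the products? The transition state is early in all four paths.

In the meta pairing, which new bond has come further? At the transition state of the exo meta path, C4-C8 is further along than C5-C9, and at the transition state of the endo meta path, C5-C9 is less advanced than C4-C8.

And in the para pairing? C5-C8 is further along than C4-C9 at the transition state of the exo para path, and at the transition state of the endo para path, C4-C9 is less advanced than C5-C8.

How evenly do the two bonds form within each transition state? In rising order of the synchronicity at the transition state: the endo para path, 0.49, and the exo para path, 0.49, about the same; the endo meta path, 0.58, and the exo meta path, 0.59, about the same.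

What remains is the energy of the two sides of each path. In rising order of the reaction energy in electronic energy between the separate, relaxed molecules of the two sides at ωB97M-V/def2-TZVP//B3LYP-D3(BJ)/def2-SVP in the gas phase: the endo para path, -50.2 kcal/mol, and the exo para path, -50.2 kcal/mol, and the endo meta path, -49.9 kcal/mol, and the exo meta path, -49.9 kcal/mol, about the same.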